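`[H]/N=[CH:6]/[O:4][CH:2]=O`

C6-H2 has to be made, and C2-H2 and C6-O4 have to be broken, in `[H]/N=[CH:6]/[O:4][CH:2]=O>>N=[CH2:6].O=[C:2]=[O:4]`. What changes in this step is this: a carbon-hydrogen bond forms, a carbon-hydrogen bond breaks, a carbon-oxygen bond breaks and a carbon-oxygen single bond becomes a double bond; the class of this step holds steps that start from one molecule, taken from two public data sets and computed anew, that share one pattern of such changes with it. In the steps of one class the same bonds change and the same ones share an atom; the members have at most 9 non-hydrogen atoms.

The reactant is one small open chain of five non-hydrogen atoms: an imine nitrogen bearing a hydrogen of its own, then C6, then O4, then C2, then a terminal carbonyl oxygen. C6 is the imine carbon: it carries the nitrogen through a double bond, O4 through a single bond, and one hydrogen. C2 is a formyl carbon: it carries H2, O4 and the carbonyl oxygen, the last through a double bond. O4 bridges the two carbons and bears nothing else. Neither C6 nor C2 has a carbon substituent; the only groups on them are the imine nitrogen and the carbonyl oxygen. H2 is the atom handed across, from C2 to C6, and O4-C2 rises to a double bond. At the saddle point the reacting atoms H2, C2, O4 and C6 form a ring of four atoms. One molecule gives two: `[CH2:6]=N`, in which C6 now bears two hydrogens, the former H2 among them, and `O=[C:2]=[O:4]`, in which C2 bears two oxygens, O4 among them, each by a double bond.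

The geometries come from B3LYP-D3(BJ)/def2-SVP; the barriers, electronic energies in the gas phase, count from the minimum at the reactant end of the path. This step's barrier is 67.1 kcal/mol at B3LYP-D3(BJ)/def2-SVP and 71.2 kcal/mol at ωB97M-V/def2-TZVP: it moves by +4.1 kcal/mol. Of its class 64 steps are computed alike: for them that move has a median of +2.5 kcal/mol, and eight of ten lie between +1.3 kcal/mol and +4.9 kcal/mol: this step lies inside that span. For a next step of this class computed alike: add the class's median to the barrier at B3LYP-D3(BJ)/def2-SVP and allow for 2.4 kcal/mol: in eight of ten or more of these steps the sum lay that near the barrier at ωB97M-V/def2-TZVP. If nothing is added, this step's barrier at B3LYP-D3(BJ)/def2-SVP is 4.1 kcal/mol off the one at ωB97M-V/def2-TZVP; the class's median added gives a sum of 69.6 kcal/mol, 1.6 kcal/mol away: within the allowance. This step belongs to the 64 steps counted.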